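Let us begin with what the forecaster could see, and what not. It could see the drawn structures, the list of bonds that change, and the question asked. It saw no number from any calculation. You are in the same position for the next minute, so look with me.

The reactant is `O=C1O[NH:8][CH2:2][CH2:6][C:3]1=O`, a six-membered ring. In it N8 is bonded to C2, C2 to C6, and C6 to the ketone carbon C3. The products are `[CH2:6]=[CH2:2]` and `O=C1O[NH:8][C:3]1=O`, the second a four-membered ring. What has to happen between these pictures? N8-C3 forms, C6-C3 breaks, C2-N8 breaks, and C2-C6 rises to a double bond. The reacting atoms N8, C2, C6 and C3 make a ring of four atoms at the transition state.

How did the forecaster argue from there? The forecaster reasoned that a cyclic array of four centres and four electrons has no favourable orbital arrangement, so that the barrier should be high. It thought that the lone pair on N8 could attack the electrophilic C3, and that this help should take the barrier down somewhat from the usual range for such fragmentations. The forecaster expected C2-N8 to be substantially broken at the transition state. It expected N8 to have moved well toward C3, because it thought that the ring contraction must be advanced before ethylene can depart. The forecaster argued that an uphill reaction with strongly stretched breaking bonds should have a late transition state.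

The RGD1 data set reports no path followed from this saddle point at a DFT level; it assigned the saddle point to this reaction with a trained classifier. The saddle point and the energies are the set's: electronic energies at B3LYP-D3/TZVP in the gas phase, each side as the set optimised it, each molecule on its own. Ours, at B3LYP-D3(BJ)/def2-SVP on the set's geometries, are the bond orders (Wiberg, IAO basis) and the IAO charges.

Take the geometry of the saddle point, beginning with the new bond. The optimised structure has an N8-C3 distance of 1.64 Å at the transition state. On that length, the forecast of 1.75 Å for N8-C3 was 0.11 Å too long, which counts as a hit. Where does the breaking bond to nitrogen stand? The same structure shows a C2-N8 distance of 2.04 Å. The forecast of 2.10 Å for C2-N8 was 0.06 Å too long, which counts as a hit. The other breaking bond completes the set, with a C6-C3 distance of 1.96 Å.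

Lengths are one measure; bond orders are another. The analysis assigns a bond order of 0.70 for N8-C3, and to the two methylene carbons a bond order of 1.36 for C2-C6. For the two breaking bonds, the bond order of C6-C3 at the transition state, 0.45, is larger than that of C2-N8, 0.38.

How high is the saddle point? The calculation finds a 62.4 kcal/mol barrier above the reactant. Against this number, the blind forecast of 85.0 kcal/mol for the barrier was 22.6 kcal/mol too high. The two sides are set apart by a reaction energy that comes to 29.4 kcal/mol. For the way back, adding ethylene to the four-membered ring, you read a reverse barrier of 33.1 kcal/mol above the separate products.

One question remains: how far has each bond come at the saddle point? In shares of the change in bond order, N8-C3 has made 61% of its change in bond order at the transition state, and C2-N8 has made 62% of its change in bond order. For the carbon-carbon bond that breaks, C6-C3 has made 54% of its change in bond order. On average the three forming and breaking bonds stand at 59% of their change in bond order. The three shares go with a synchronicity of 0.96 at the transition state. As to the position of the transition state, the blind forecast that the transition state would be late does not hold: the transition state is central.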